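`C[N:6]=[N+:3]=[N-:5].C[C:2](C)=[CH2:4]>>C[N:6]1[N:3]=[N:5][C:2](C)(C)[CH2:4]1`

`Clc1ccccc1[N:6]=[N+:3]=[N-:5].C[C:2](C)=[CH2:4]>>C[C:2]1(C)[N:5]=[N:3][N:6](c2ccccc2Cl)[CH2:4]1`

Each of the two reactions drawn here, read from left to right, is a 1,3-dipolar cycloaddition of an azide to an alkene.

The alkene stays the same in the methyl member and the 2-chlorophenyl member: it is isobutene, with a terminal methylene carbon, C4, double-bonded to C2, which carries two methyl groups. The azide chain also stays the same: three nitrogens in a row, with N6 at one end, the formally positive N3 in the middle and the formally negative N5 at the other end. Two bonds form in each reaction, N6-C4 and N5-C2. C4-C2 drops to a single bond, and N6-N3 drops to a single bond. The drawings show no bond breaking completely.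

The one change is the group on N6: a methyl group in the methyl member and a 2-chlorophenyl group in the 2-chlorophenyl member. Either way, that group sits directly on an atom that gains a bond. In the 2-chlorophenyl group, the chlorine stands on the ring carbon next to the one bonded to N6.

Each product is a triazoline, a ring of five atoms: N6, N3, N5, C2 and C4. The ring has an N3-N5 double bond, two methyl groups on C2, and the varied group on N6.

All barriers here are electronic energies in the gas phase; two barriers that lie 1.0 kcal/mol or less apart count as too close to call; both members' barriers are counted from the separated molecules; the energies at both levels rest on the geometries optimised at B3LYP-D3(BJ)/def2-SVP.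

The methyl member comes to a barrier of 24.1 kcal/mol at M06-2X/def2-TZVP, the 2-chlorophenyl member to one of 22.2 kcal/mol; between the two lies a gap of 1.9 kcal/mol, the 2-chlorophenyl member being the lower.

The methyl member's barrier stands at 21.9 kcal/mol and the 2-chlorophenyl member's at 19.2 kcal/mol at ωB97M-V/def2-TZVP, a gap of 2.7 kcal/mol with the 2-chlorophenyl member as the lower.

The barriers move by -2.2 kcal/mol for the methyl member and by -3.0 kcal/mol for the 2-chlorophenyl member between M06-2X/def2-TZVP and ωB97M-V/def2-TZVP; with its sign, as the 2-chlorophenyl member's barrier less the methyl member's, the gap reads -1.9 kcal/mol and then -2.7 kcal/mol: a move of 0.8 kcal/mol.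

With 490 pairs of 505 reactions of this class counted, a gap moves by 0.2 kcal/mol in the median where a barrier moves by 2.3 kcal/mol (sizes alone), and by 0.4 kcal/mol or less in eight pairs of ten; counted over the 271 pairs whose gap is called at M06-2X/def2-TZVP: the same order at ωB97M-V/def2-TZVP in 256, the other order in none, too close to call in 15; the count holds this pair too.

Where a further pair of the class comes in, the gap at ωB97M-V/def2-TZVP is estimated as the gap at M06-2X/def2-TZVP, plus or minus 0.4 kcal/mol in eight cases of ten; the barriers themselves move at least twice as far: 2.3 kcal/mol in the median against 0.2 kcal/mol; none of these numbers says how accurate either level is.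

Here the gap moves by 0.8 kcal/mol and so lies beyond the 0.4 kcal/mol that eight of ten keep; the pair's order holds: the 2-chlorophenyl member has the lower barrier at M06-2X/def2-TZVP and at ωB97M-V/def2-TZVP.

How often such an estimate holds was counted on some computed cases of the class; for further cases it may hold less often.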